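`Cl[C:1][CH2:7]c1ccc(Br)cc1`

A chlorine atom sits on C1 and a para-bromophenyl group on C7 in the reaction `Cl[C:1][CH2:7]c1ccc(Br)cc1>>Cl/[CH:1]=[CH:7]/c1ccc(Br)cc1`. The step drawn here, read from left to right, is a 1,2-shift of hydrogen in a singlet carbene.

What does the reactant look like at its two reacting atoms? In `Cl[C:1][CH2:7]c1ccc(Br)cc1`, C1 is the carbene carbon: two bonds are drawn at it, one to chlorine and one to C7, and it bears no hydrogen. C7 is a methylene carbon with four single bonds: to C1, to the aryl group, to H7 and to a second hydrogen that carries no label.

What does the aryl group consist of? Its benzene ring has six carbon atoms. One ring carbon is joined to the chain, and the ring carbon opposite it bears the bromine atom.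

Does either side carry a formal charge? Neither does. Reactant and product hold the same atoms: nothing joins and nothing leaves.

Which bonds change? H7-C7 breaks and H7-C1 forms, so H7 ends on the neighbouring carbon. C7-C1 rises to a double bond.

Which bonds stay as drawn? The bond from C1 to chlorine stands on both sides, as do the bond from C7 to the aryl group and the bond from C7 to its unnamed hydrogen. The ring and its bromine atom are also the same on both sides.

What does each reacting atom bear in the product? In `Cl/[CH:1]=[CH:7]/c1ccc(Br)cc1`, C1 bears chlorine and the former H7, and C7 bears the aryl group and one hydrogen.

Electronic energies in the gas phase, barriers from the reactant at its lowest located minimum; both levels on geometries from B3LYP-D3(BJ)/def2-SVP. 8.5 kcal/mol at B3LYP-D3(BJ)/def2-SVP, 8.9 kcal/mol at B3LYP-D3(BJ)/def2-TZVP: this step's barrier moves by +0.4 kcal/mol between the two. Eight of ten of the 117 steps of its class computed alike show a move between +0.3 kcal/mol and +1.8 kcal/mol, with a median of +1.0 kcal/mol: this step lies inside that span. A next step of this class computed alike: its barrier at B3LYP-D3(BJ)/def2-SVP plus the class's median, give or take 0.8 kcal/mol, is what to expect at B3LYP-D3(BJ)/def2-TZVP: it held in eight of ten or more of these steps. For this step the sum is 9.5 kcal/mol and the barrier at B3LYP-D3(BJ)/def2-TZVP 8.9 kcal/mol: 0.6 kcal/mol apart, within the allowance; with nothing added the two barriers lie 0.4 kcal/mol apart; this step is itself among the 117 steps counted.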